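The question is what happens along the path of `C[C:1]1=[N+:6]([O-:5])CCC1.C[C:4](C=O)=[CH2:7]>>C[C@:1]12CCC[N:6]1[O:5][CH2:7][C@:4]2(C)C=O`, and how high its barrier stands.

Two bonds have to be made, C1-C4 and O5-C7. Two drawn double bonds have to give way: C1-N6 drops to a single bond, and C4-C7 drops to a single bond. No atom leaves either reactant, and every atom of both ends up in the one product molecule. The step drawn here, read from left to right, is a 1,3-dipolar cycloaddition of a nitrone to an alkene.

The structures show which atoms are in play. In `C[C:1]1=[N+:6]([O-:5])CCC1`, C1 carries a methyl group and is doubly bonded to N6, which bears the formal positive charge and holds O5, which bears the formal negative charge. C1 and N6 are also members of a five-membered ring, completed by three methylene groups. In `C[C:4](C=O)=[CH2:7]`, C4 carries a methyl group and the formyl group and is doubly bonded to the methylene end C7. Joining C1 to C4 and O5 to C7 closes a new five-membered ring through C1, C4, C7, O5 and N6, so the product `C[C@:4]1(C=O)[CH2:7][O:5][N:6]2CCC[C@@:1]21C` has two rings that share C1-N6. C1 keeps its methyl group and C4 keeps both of its substituents, so each of these two carbons is bonded to four non-hydrogen atoms in the product. The transition state of this path is exo, with formyl as the reference group, and s-trans.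

Three things stay open for the calculation: the place of the transition state on the path, its height, and the average progress of the two forming bonds.

Unless something else is named, an energy here is an electronic energy at B3LYP-D3(BJ)/def2-SVP in the gas phase and a barrier is counted from the complex of the two partners. The charges are IAO charges and the bond orders are of Wiberg's kind, in the IAO basis. The path has a single stage.

The atoms to watch are C1 facing C4, and O5 facing C7. 50% into the stretch of the path in which the bonds change, the electronic energy at B3LYP-D3(BJ)/def2-SVP in the gas phase stands at 17.8 kcal/mol above the complex of the two partners; C1-C4 is 2.44 Å long (bond order 0.24), O5-C7 is 1.83 Å long (0.50).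

Where does the transition state lie? The transition state is reached at 55% of the stretch of the path in which the bonds change.

How high is the barrier? The calculation gives a barrier of 18.3 kcal/mol at B3LYP-D3(BJ)/def2-SVP in the gas phase, in electronic energy, above the complex of the two partners, beside a barrier of 19.2 kcal/mol at ωB97M-V/def2-TZVP//B3LYP-D3(BJ)/def2-SVP in the gas phase, in electronic energy, above the complex of the two partners.

How far have the two forming bonds come at that point, on average? At the transition state the two forming bonds stand, on average, at 47% of their change in bond order; under 40% counts as early and over 60% as late, so it is central; the per cent of the stretch measures something else, the place on the way.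

Beyond the saddle point, the bonds to read are again C1-C4 and O5-C7. 75% into the stretch of the path in which the bonds change, the electronic energy at B3LYP-D3(BJ)/def2-SVP in the gas phase stands at 13.8 kcal/mol above the complex of the two partners; C1-C4 is 2.12 Å long (bond order 0.55), O5-C7 is 1.54 Å long (0.83).

At 75% of that stretch the path is not yet at its end: the energy there lies 17.1 kcal/mol above the minimum at the product end of the path. The step has a reaction energy of -3.3 kcal/mol at B3LYP-D3(BJ)/def2-SVP in the gas phase, in electronic energy, between the minima at the two ends of the path.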